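The forecaster thought first of a methyl shift along an enamine. In `C[C:6](C)=[CH:8][NH:3][C:4](C)(C)[CH3:9]` the methyl carbon C9 sits on the quaternary carbon C4 of the tert-butyl group, C4 is bonded to N3, N3 to C8, and C8 is doubly bonded to C6, which carries two methyl groups. In `C[C:6](C)(/[CH:8]=[NH+:3]\[C-:4](C)C)[CH3:9]` the same methyl carbon stands on C6. The bond C4-C9 breaks and the bond C9-C6 forms. As drawn, the product bears a formal negative charge on C4 and a formal positive charge on N3, whereas the reactant is drawn without formal charges.

The forecaster reasoned that a saturated alkyl group has no easy way to migrate in this manner. It pictured the methyl carbon as bridged between its old and its new partner, and it expected two stretched partial bonds there. The forecaster argued that nothing in the framework would help the migrating group. The electron pair left on C4 was thought to be supported only by the neighbouring nitrogen. The forecaster judged the charge-separated product to be costly against the neutral reactant, and it concluded that the barrier should stand above even that product. From this a very large barrier was expected. The forecaster inferred that the bridged geometry should look like the product, so a late transition state was expected. In the forecaster's view the breaking bond should be stretched further than the forming one.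

The geometry of the saddle point comes first. On the side of the leaving partner, the optimised structures show C4-C9 measuring 1.53 Å at the reactant end of the path and then C4-C9 measuring 2.38 Å at the transition state. For this breaking bond, the forecast of 2.20 Å for C4-C9 came out 0.18 Å too short. On the side of the receiving carbon, the saddle point has C9-C6 measuring 2.21 Å, and the bond ends as C9-C6 measuring 1.54 Å at the product end of the path. The blind forecast of 2.10 Å for C9-C6 at the transition state came out 0.11 Å too short, which counts as a hit.

How far each bond has come is a matter of bond orders, and a convention is needed: by bond order is meant the Wiberg bond order in the IAO basis, by charge the IAO charge. The migrating carbon is bound to its two partners with a bond order of 0.40 for C4-C9 at the transition state and a bond order of 0.45 for C9-C6. In terms of progress, C4-C9 has made 60% of its change in bond order, and C9-C6 has made 46% of its change in bond order. The chain between the two termini responds as well, with a bond order of 1.23 for C4-N3 and a bond order of 1.40 for C6-C8. On average the two forming and breaking bonds stand at 53% of their change in bond order. As to the place of the saddle point on the path, the blind forecast that the transition state would be late does not hold: the transition state is central.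

The energies remain, and they too need a convention: unless something else is named, an energy here is an electronic energy at B3LYP-D3(BJ)/def2-SVP in the gas phase, and a barrier is counted from the minimum at the reactant end of the path. Between reactant and product the computation places a 34.0 kcal/mol reaction energy in electronic energy between the minima at the two ends of the path at B3LYP-D3(BJ)/def2-SVP in the gas phase. With the larger basis set the climb comes out as a 90.5 kcal/mol barrier in electronic energy above the minimum at the reactant end of the path at M06-2X/def2-TZVP//B3LYP-D3(BJ)/def2-SVP in the gas phase, or as a 91.4 kcal/mol barrier in electronic energy above the minimum at the reactant end of the path at ωB97M-V/def2-TZVP//B3LYP-D3(BJ)/def2-SVP in the gas phase. At the level of the geometry itself the methyl shift has an 83.2 kcal/mol barrier in electronic energy above the minimum at the reactant end of the path at B3LYP-D3(BJ)/def2-SVP in the gas phase. Against this value, the blind forecast of 70.0 kcal/mol for the barrier in electronic energy above the minimum at the reactant end of the path at B3LYP-D3(BJ)/def2-SVP in the gas phase came out 13.2 kcal/mol too low. On the same geometries the more reliable ωB97M-V/def2-TZVP gives this step a reaction energy of +41.1 kcal/mol.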